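Which bonds have to be made and broken in `c1cc([C:11]2=[CH:3][C@H:6]3[CH:9]=[CH:5][C@@H:1]2[CH2:10][CH2:7]3)co1>>c1cc(-[c:11]2[cH:1][cH:5][cH:9][cH:6][cH:3]2)co1.[CH2:10]=[CH2:7]`? Two bonds break, C1-C10 and C6-C7, and no two atoms that stand apart on the left become bonded on the right.

As drawn, from left to right, this step is a retro-Diels-Alder loss of an alkene from a bicyclooctadiene to an arene.

What is the molecule on the left? It is a bicyclic diene with C1 and C6 at the bridgeheads, each carrying one hydrogen. Three two-carbon bridges link them: C11 and C3, joined by a double bond; C5 and C9, also joined by a double bond; and C10 and C7, joined by a single bond.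

What sits at the reacting atoms? C10 and C7 are methylene carbons, bonded to C1 and C6 respectively. C11, the neighbour of C1, bears a furan ring, attached through a carbon that has no bond to the ring oxygen.

What are the molecules on the right? C10 and C7 leave as ethene, and C7-C10 rises to a double bond. The remaining six-membered ring, C11, C1, C5, C9, C6 and C3, is now a benzene ring, with the furan ring on C11.

What happens to the ring bonds? C1-C5, C1-C11, C9-C6 and C6-C3, single as drawn on the left, gain double-bond character. C5-C9 and C3-C11, double on the left, become bonds of the benzene ring.

By reaction energy is meant the difference between the separate, relaxed molecules of the two sides; both levels are run on one set of geometries, from B3LYP-D3(BJ)/def2-SVP; the energies are electronic, in the gas phase.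

This step's reaction energy reads -1.3 kcal/mol at B3LYP-D3(BJ)/def2-SVP and -7.3 kcal/mol at B3LYP-D3(BJ)/def2-TZVP: the reaction energy shifts by -6.0 kcal/mol.

For this class (174 counted steps), the same change of level shifts the reaction energy by -6.1 kcal/mol in the median, by -6.5 kcal/mol to -5.8 kcal/mol in eight of ten; this step, one of those counted, lies inside that span.

On a further step of the class, take 6.1 kcal/mol off its reaction energy at B3LYP-D3(BJ)/def2-SVP to estimate the one at B3LYP-D3(BJ)/def2-TZVP; 0.4 kcal/mol is the margin (how far that span reaches from its median); it is the shift's spread that the margin measures: how near either level comes to the true value is another matter.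

Worked on this step, -1.3 kcal/mol less 6.1 kcal/mol makes -7.4 kcal/mol; at B3LYP-D3(BJ)/def2-TZVP the calculation gives -7.3 kcal/mol, a gap of 0.1 kcal/mol, inside the margin; if the 6.1 kcal/mol is left out, the gap comes to 6.0 kcal/mol. On the same geometries the more reliable ωB97M-V/def2-TZVP gives this step a reaction energy of +2.2 kcal/mol. Whether the step is uphill or downhill therefore depends on the level.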